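`COC(=O)[C:4]#[N+:9][N-:3]C.C[Si](C)(C)[C:8]#[CH:2]`

Which bonds are made and broken, C4-C2 and N3-C8 among them, in `COC(=O)[C:4]#[N+:9][N-:3]C.C[Si](C)(C)[C:8]#[CH:2]>>COC(=O)[c:4]1[n:9][n:3](C)[c:8]([Si](C)(C)C)[cH:2]1`?

The step drawn here, read from left to right, is a 1,3-dipolar cycloaddition of a nitrile imine to an alkyne.

What are the two molecules on the left? The first is the nitrile imine, a chain of C4, N9 and N3. C4 and N9 share a triple bond, N9 bears a formal positive charge and N3 a formal negative charge. The second is trimethylsilylacetylene, a terminal alkyne with its triple bond between C2 and C8.

What sits at the reacting atoms? C4 carries a methyl ester group and N3 a methyl group. C8 carries the trimethylsilyl group and C2 a hydrogen.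

What stands on the right? There is one molecule, a pyrazole, whose five-membered ring runs C4, N9, N3, C8, C2 and back to C4. It bears no formal charges, and N9 has no substituent.

How do the bonds differ between the two sides? C4-C2 forms, joining the ester-bearing carbon to the hydrogen-bearing alkyne carbon. N3-C8 forms, joining the methyl-bearing nitrogen to the silyl-bearing carbon. As drawn, no pair of bonded atoms comes apart. C4-N9 and C2-C8 are triple bonds on the left and ring bonds on the right.

All energies are electronic energies in the gas phase; each reaction energy is taken between the separate, relaxed molecules of the two sides; both levels are run on one set of geometries, from B3LYP-D3(BJ)/def2-SVP.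

At B3LYP/def2-SVP this step's reaction energy is -100.3 kcal/mol; at B3LYP-D3(BJ)/def2-SVP it is -109.2 kcal/mol, a shift of -8.9 kcal/mol.

For this class (384 counted steps), shifts run from -9.7 kcal/mol to -5.3 kcal/mol in eight cases of ten, with a median of -7.7 kcal/mol; this step, one of those counted, lies inside that span.

Given a further step of the class, the reaction energy at B3LYP-D3(BJ)/def2-SVP is estimated as the one at B3LYP/def2-SVP less 7.7 kcal/mol, allowing 2.4 kcal/mol, as far as that span reaches from the median; what the margin covers is the shift's spread among the counted steps, not the error of either level.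

On this step: -100.3 kcal/mol less 7.7 kcal/mol gives -108.0 kcal/mol, where B3LYP-D3(BJ)/def2-SVP gives -109.2 kcal/mol; the two values lie 1.2 kcal/mol apart, inside the margin.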